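Read the drawn reaction for what sits on and next to the reacting atoms: `CCC[C:4]1=[C:3](C)[CH2:1][CH:10]=[CH:2][CH2:8]1>>CCC[c:4]1[c:3](C)[cH:1][cH:10][cH:2][cH:8]1.[H][H]`. As drawn, from left to right, this step is a loss of dihydrogen from a cyclohexa-1,4-diene to an arene.

The reactant is a six-membered carbon ring, and going round it one meets C4, C3, C1, C10, C2 and C8, then C4 again. Two ring bonds are drawn double, C3-C4 and C2-C10. The atoms that give up hydrogen are C1 and C8, the two methylene carbons of the ring. Each bears two hydrogens and no other group, and they stand three ring bonds apart whichever way round one counts. C1 has C3 and C10 as neighbours, while C8 has C4 and C2. The substituents sit on the alkene carbons next to these methylene carbons: C3 carries a methyl group and C4 a straight propyl chain. The other two alkene carbons, C10 and C2, each bear one hydrogen.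

Of the four methylene hydrogens, the two that react are H1 on C1 and H8 on C8. H1-C1 breaks, C8-H8 breaks, and H1-H8 forms, which gives the second product, dihydrogen. Within the ring, C1-C3, C1-C10, C4-C8 and C8-C2 gain double-bond character, while C3-C4 and C2-C10 drop from drawn double bonds to ring bonds of the arene. What is new in the other product is the benzene ring, with the methyl and propyl groups on neighbouring carbons, and C1 and C8 now bear one hydrogen each.

Both barriers are electronic energies in the gas phase, counted from the reactant at its lowest located minimum, on geometries from B3LYP-D3(BJ)/def2-SVP. From B3LYP/def2-SVP to B3LYP-D3(BJ)/def2-SVP this step's barrier goes from 47.4 kcal/mol to 45.3 kcal/mol: by -2.1 kcal/mol. Of its class 83 steps are computed alike: for them that move has a median of -2.3 kcal/mol, and eight of ten lie between -2.4 kcal/mol and -1.8 kcal/mol: this step lies inside that span. In eight of ten or more of these steps the class's median, added to the barrier at B3LYP/def2-SVP, gave the barrier at B3LYP-D3(BJ)/def2-SVP to within 0.5 kcal/mol: on a next step of the class computed alike allow for that much. For this step too the sum came within the allowance: 45.1 kcal/mol, 0.2 kcal/mol from its barrier at B3LYP-D3(BJ)/def2-SVP; without the median added the miss is 2.1 kcal/mol; this step is one of the 83 steps counted.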